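The bonds to be made and broken are read off `C[c:3]1[n:9][n:5][n:7](-c2cccc(-c3cc(F)cc(F)c3)c2)[n:1]1>>C[C:3]#[N+:1][N-:7]c1cccc(-c2cc(F)cc(F)c2)c1.[N:9]#[N:5]`: C3-N9 and N7-N5 break, N5-N9 ends as the triple bond of dinitrogen, and C3-N1 ends as the triple bond drawn in the product. The step drawn here, read from left to right, is a loss of dinitrogen from a 2,5-disubstituted tetrazole to a nitrile imine. The ring of the reactant has five atoms, C3, N1, N7, N5 and N9. C3 carries the methyl group, and N7 carries a phenyl ring that bears a difluorophenyl group at its meta position. In the product the formal positive charge stands on N1 and the formal negative charge on N7, while C3 still carries the methyl group and N7 the aryl group.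

The saddle point between these structures and the minima on both sides were optimised at B3LYP-D3(BJ)/def2-SVP, and every other level named below is a single point on those structures. How high does the saddle point stand above the tetrazole at each level? How far does the barrier differ from one level to the next, and what does the reaction energy come to? The level is B3LYP-D3(BJ)/def2-SVP in the gas phase and the energies are given in electronic energy, unless something else is named; a barrier is counted from the minimum at the reactant end of the path.

The shifts come ahead of the barriers themselves, and the dispersion term opens the series. At B3LYP-D3(BJ)/def2-SVP, in electronic energy, the D3(BJ) dispersion term moves the barrier, counted from the minimum at the reactant end of the path, by 0.1 kcal/mol, which counts as about the same. The next case is a change of basis set as well. In electronic energy in the gas phase, the change from B3LYP-D3(BJ)/def2-SVP to B3LYP/6-31G(d)//B3LYP-D3(BJ)/def2-SVP moves the barrier, counted from the minimum at the reactant end of the path, by 0.7 kcal/mol, which counts as about the same. Three levels remain, all with a second functional, taken one basis set after another. In electronic energy in the gas phase, the change from B3LYP-D3(BJ)/def2-SVP to ωB97X-D/def2-SVP//B3LYP-D3(BJ)/def2-SVP raises the barrier, counted from the minimum at the reactant end of the path, by 10.5 kcal/mol. Next in line, in electronic energy in the gas phase, the change from B3LYP-D3(BJ)/def2-SVP to ωB97X-D/6-311+G(d,p)//B3LYP-D3(BJ)/def2-SVP raises the barrier, counted from the minimum at the reactant end of the path, by 6.9 kcal/mol. The third case closes the series: in electronic energy in the gas phase, the change from B3LYP-D3(BJ)/def2-SVP to ωB97X-D/def2-TZVP//B3LYP-D3(BJ)/def2-SVP raises the barrier, counted from the minimum at the reactant end of the path, by 7.6 kcal/mol.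

Now the barriers themselves, in the same order of levels. The geometry's own level supplies a barrier of 38.8 kcal/mol in electronic energy above the minimum at the reactant end of the path at B3LYP-D3(BJ)/def2-SVP in the gas phase. Then comes a barrier of 38.6 kcal/mol in electronic energy above the minimum at the reactant end of the path at B3LYP/def2-SVP//B3LYP-D3(BJ)/def2-SVP in the gas phase, and beside it stands a barrier of 38.1 kcal/mol in electronic energy above the minimum at the reactant end of the path at B3LYP/6-31G(d)//B3LYP-D3(BJ)/def2-SVP in the gas phase. The three remaining levels open with a barrier of 49.3 kcal/mol in electronic energy above the minimum at the reactant end of the path at ωB97X-D/def2-SVP//B3LYP-D3(BJ)/def2-SVP in the gas phase. Next the calculation has a barrier of 45.7 kcal/mol in electronic energy above the minimum at the reactant end of the path at ωB97X-D/6-311+G(d,p)//B3LYP-D3(BJ)/def2-SVP in the gas phase. The series of saddle-point energies ends with a barrier of 46.3 kcal/mol in electronic energy above the minimum at the reactant end of the path at ωB97X-D/def2-TZVP//B3LYP-D3(BJ)/def2-SVP in the gas phase.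

The two ends of the path remain, again in the same order of levels. The calculation assigns this step a reaction energy in electronic energy between the minima at the two ends of the path at B3LYP-D3(BJ)/def2-SVP in the gas phase that comes to 18.0 kcal/mol. Beside it stands a reaction energy in electronic energy between the minima at the two ends of the path at B3LYP/def2-SVP//B3LYP-D3(BJ)/def2-SVP in the gas phase that comes to 17.0 kcal/mol, and then a reaction energy in electronic energy between the minima at the two ends of the path at B3LYP/6-31G(d)//B3LYP-D3(BJ)/def2-SVP in the gas phase that comes to 19.0 kcal/mol. The three remaining levels open with a reaction energy in electronic energy between the minima at the two ends of the path at ωB97X-D/def2-SVP//B3LYP-D3(BJ)/def2-SVP in the gas phase that comes to 25.2 kcal/mol, and next comes a reaction energy in electronic energy between the minima at the two ends of the path at ωB97X-D/6-311+G(d,p)//B3LYP-D3(BJ)/def2-SVP in the gas phase that comes to 20.5 kcal/mol. The series closes with a reaction energy in electronic energy between the minima at the two ends of the path at ωB97X-D/def2-TZVP//B3LYP-D3(BJ)/def2-SVP in the gas phase that comes to 19.9 kcal/mol.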